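`C[C:3](Cl)=[C:2]=O.[CH2:5]=[O:7]>>C[C@@:3]1(Cl)[C:2](=O)[O:7][CH2:5]1`

`CC[C:3](C)=[C:2]=O.[CH2:5]=[O:7]>>CC[C@:3]1(C)[C:2](=O)[O:7][CH2:5]1`

Taken from left to right as drawn, the one reaction is a [2+2] cycloaddition of a ketene with a carbonyl compound to a beta-lactone and so is the other.

Single change: the chloro member has a chlorine on C3 where the ethyl member has an ethyl group. Left-hand side, both members: two molecules, the ketene, with C3 double-bonded to C2, and the carbonyl compound, with its methylene end C5 double-bonded to O7. Right-hand side, both members: one molecule, a beta-lactone built on a four-membered ring. New bonds on the right: C3-C5 and C2-O7, and this pair closes the ring. Gone on the right: one bond from each of the two double bonds named above, as C3-C2 drops to a single bond and C5-O7 drops to a single bond. Now the changed group: the chlorine or the ethyl group is attached to C3 on both sides, directly on an atom whose bonds change, in the ketene on the left and in the ring on the right.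

The reaction energies compared come from the single level B3LYP-D3(BJ)/def2-SVP, for the gas phase; reaction energies are ranked with their signs, the more negative being the lower, and not ranked at 1.0 kcal/mol or less apart; the same structures, optimised at B3LYP-D3(BJ)/def2-SVP, are used for both kinds of energy, and the harmonic frequencies come from that level; for both members the reaction energy is taken between the separate, relaxed molecules of the two sides, right-hand side less left-hand side; the conditions behind a free energy are an ideal gas at 1 atm for each molecule, and 298.15 K; both reactions join two molecules into one; the entropy lost with the free motion of two molecules enters only the free energy, with a plus sign.

The chloro member's reaction energy in electronic energy amounts to -42.1 kcal/mol, the ethyl member's to -39.3 kcal/mol; the chloro member's reaction energy is the lower of the two, by 2.8 kcal/mol.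

In free energy, -24.8 kcal/mol is computed as the reaction energy of the chloro member, -21.3 kcal/mol as that of the ethyl member: the chloro member is lower in reaction energy by 3.5 kcal/mol.

Run the ethyl member's reaction forwards and the chloro member's backwards, on paper: the energy of that exchange is the ethyl member's reaction energy less the chloro member's.

As the kind of energy changes, the chloro member's reaction energy shifts by +17.3 kcal/mol, the ethyl member's by +18.0 kcal/mol; the difference between the two changes by 0.7 kcal/mol, from +2.8 kcal/mol to +3.5 kcal/mol.

The count for this class covers 461 pairs built from 357 reactions: the median sizes are 18.1 kcal/mol for the shift of a reaction energy and 0.3 kcal/mol for the change of a difference; in eight pairs out of ten the change stays at 0.7 kcal/mol or less; ranking is possible in electronic energy for 393 pairs: in free energy the ranking comes out the same in 378, opposite in none, too close to call in 15; this pair is part of that count.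

On a further pair from this class, carry the difference in electronic energy over unchanged; eight times out of ten the difference in free energy lies within 0.7 kcal/mol of that; the lower member stays the lower in 378 of 393 pairs that can be ranked; for a single reaction energy the median shift is 18.1 kcal/mol, two times the difference's 0.3 kcal/mol or more; what is measured is the change of the kind of energy, not the error of the harmonic treatment.

This pair: a change of 0.7 kcal/mol in the difference, within the 0.7 kcal/mol that covers eight pairs in ten; and the chloro member keeps the lower reaction energy from electronic energy to free energy.

How often such an estimate holds was counted on some computed cases of the class; for further cases it may hold less often.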